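A: Take the step as drawn: `CC(C)[C:1]#[N+:8][CH-:9]/[CH:5]=[N:6]/C>>CC(C)[c:1]1[n:6](C)[cH:5][cH:9][n:8]1`. C1 carries an isopropyl group and is triple-bonded to N8, which bears the formal positive charge. Beside N8 stands C9, with the formal negative charge and one hydrogen. C9 is joined to C5, and C5 is double-bonded to N6, which carries a methyl group.

B: And the other end?

A: The product `CC(C)[c:1]1[n:8][cH:9][cH:5][n:6]1C` has a five-membered ring that holds two nitrogens and three carbons. The isopropyl group and the methyl group both stay on their atoms. C1-N6 forms, and this new bond closes the ring. C9-C5 gains double-bond character, C1-N8 drops from a triple to a double bond, and C5-N6 drops to a single bond.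

B: What do we call it?

A: As drawn, from left to right, this step is a ring closure of a C-imidoyl nitrile ylide to an imidazole.

B: Two questions, then. How high is the saddle point on the way to that ring? And how far does that figure move when the kind of energy changes?

A: Start with the convention: unless something else is named, an energy here is an electronic energy at ωB97M-V/def2-TZVP on geometries from B3LYP-D3(BJ)/def2-SVP in the gas phase and a barrier is counted from the reactant at its lowest located minimum. On that footing the step has a barrier that comes to 0.9 kcal/mol above the reactant at its lowest located minimum, in electronic energy at ωB97M-V/def2-TZVP//B3LYP-D3(BJ)/def2-SVP in the gas phase.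

B: And with zero-point energy included?

A: Then the step has a barrier that comes to 0.6 kcal/mol above the reactant at its lowest located minimum, in electronic energy with zero-point energy at ωB97M-V/def2-TZVP//B3LYP-D3(BJ)/def2-SVP in the gas phase.

B: Enthalpy?

A: The calculation arrives at a barrier that comes to 0.1 kcal/mol above the reactant at its lowest located minimum, in enthalpy at ωB97M-V/def2-TZVP//B3LYP-D3(BJ)/def2-SVP in the gas phase.

B: Define the free energy of activation before you quote it.

A: The free energy of activation is the difference in free energy between the transition state and the reactant, and it is the quantity that enters the rate constant of transition state theory. Here the step has a barrier that comes to 1.6 kcal/mol above the reactant at its lowest located minimum, in free energy (harmonic, 1 atm) at ωB97M-V/def2-TZVP//B3LYP-D3(BJ)/def2-SVP in the gas phase.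

B: What about the low modes?

A: Their treatment gives a barrier that comes to 1.3 kcal/mol above the reactant at its lowest located minimum, in free energy (low modes after Grimme, 1 atm) at ωB97M-V/def2-TZVP//B3LYP-D3(BJ)/def2-SVP in the gas phase.

B: And the standard state?

A: The harmonic treatment comes to a barrier that comes to 1.6 kcal/mol above the reactant at its lowest located minimum, in free energy (harmonic, 1 M) at ωB97M-V/def2-TZVP//B3LYP-D3(BJ)/def2-SVP in the gas phase. The Grimme treatment comes to a barrier that comes to 1.3 kcal/mol above the reactant at its lowest located minimum, in free energy (low modes after Grimme, 1 M) at ωB97M-V/def2-TZVP//B3LYP-D3(BJ)/def2-SVP in the gas phase.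

B: Where does the step lead?

A: The step has a reaction energy of -56.6 kcal/mol between the minima at the two ends of the path, in electronic energy at B3LYP-D3(BJ)/def2-SVP in the gas phase. It also has a reaction energy of -64.0 kcal/mol between the minima at the two ends of the path, in electronic energy at ωB97M-V/def2-TZVP//B3LYP-D3(BJ)/def2-SVP in the gas phase.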